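What does the step `C[S:1][O:5][C:4]1([C:3]#[C:7]C2OCCO2)CCC1>>C[S@@:1](=[O:5])[C:7](C1OCCO1)=[C:3]=[C:4]1CCC1` make and break, and what stands on each of its two sides?

The bond to be made is C7-S1, and the bond to be broken is C4-O5. As drawn, from left to right, this step is a [2,3]-sigmatropic rearrangement of a propargylic sulfenate to an allenyl sulfoxide.

On the left, `C[S:1][O:5][C:4]1([C:3]#[C:7]C2OCCO2)CCC1` has a sulfur atom, S1, that carries a methyl group and a single bond to O5. O5 is joined in turn to C4, a member of a cyclobutane ring. C4 also carries the alkyne carbon C3, whose triple bond runs to C7. C7 bears a dioxolane ring, attached through the ring carbon that stands between its two oxygen atoms. On the right, `C[S@@:1](=[O:5])[C:7](=[C:3]=[C:4]1CCC1)C1OCCO1` has S1 bonded to the methyl group, to O5 and to C7, and S1 is drawn as a stereocentre with a defined configuration. C7 now carries sulfur and the dioxolane ring, and C7, C3 and C4 form an allene whose far end, C4, is a member of the cyclobutane ring. As drawn, O5-S1 rises to a double bond, C3-C4 rises to a double bond, and C7-C3 goes from triple to double.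

The geometries come from B3LYP-D3(BJ)/def2-SVP and stay the same at both levels; the comparison is of electronic energies in the gas phase; reaction energies are differences between the reactant and the product, each at its lowest located minimum. This step's reaction energy reads 1.7 kcal/mol at M06-2X/def2-TZVP and -0.6 kcal/mol at ωB97M-V/def2-TZVP, a shift of -2.3 kcal/mol; the reaction energy's sign turns between the two levels. For this class (138 counted steps), the same change of level shifts the reaction energy by -2.6 kcal/mol in the median, by -3.4 kcal/mol to -1.9 kcal/mol in eight of ten; not among those counted, this step lies inside that span. For a further step of this class, its reaction energy at M06-2X/def2-TZVP less 2.6 kcal/mol stands for the one at ωB97M-V/def2-TZVP, usually to within 0.8 kcal/mol, that span's farthest reach from its median; the margin is on the shift between the two levels alone, not on how accurate either level is. Worked on this step, 1.7 kcal/mol less 2.6 kcal/mol makes -0.9 kcal/mol; the value computed at ωB97M-V/def2-TZVP is -0.6 kcal/mol; the two values lie 0.3 kcal/mol apart, inside the margin; the rule aside, 2.3 kcal/mol separates the value at M06-2X/def2-TZVP from the value at ωB97M-V/def2-TZVP.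

How often such an estimate holds was counted on some computed cases of the class; for further cases it may hold less often.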